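`O[CH2:7][OH:4].[H]/[N:1]=[N:2]\N`

What has to change before these two molecules can trade hydrogens? Four bonds are touched directly: C7-H7 breaks, H4-O4 breaks, N2-H7 forms and N1-H4 forms. The reaction as drawn is `O[CH2:7][OH:4].[H]/[N:1]=[N:2]\N>>O[CH:7]=[O:4].N[NH:2][NH2:1]`. The diol `O[CH2:7][OH:4]` gives up two hydrogen atoms, H7 from its carbon and H4 from one of its hydroxyl oxygens. The nitrogen chain `[H]/[N:1]=[N:2]\N` takes them up, one on each end of its double bond. In the drawn products, C7-O4 rises to a double bond in `[O:4]=[CH:7]O`, and N2-N1 drops to a single bond in `N[NH:2][NH2:1]`. At the saddle point the reacting atoms N1, N2, H7, C7, O4 and H4 form a ring of six.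

So much can be read off the structures. The height of the saddle point cannot. Before any number is quoted, a sceptic asks what kind of number it is and where its zero lies. Here energies are given in electronic energy at B3LYP-D3(BJ)/def2-SVP in the gas phase, unless something else is named, and a barrier is counted from the separated molecules. The saddle point and the minima on both sides were optimised at B3LYP-D3(BJ)/def2-SVP, and the two other levels are single points on those geometries.

That leaves the open questions. How much does the barrier move when the level changes while the geometries stay as they are? Which way does it move? Do the two other levels move it by the same amount?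

Take the shifts before the barriers themselves, one level at a time. The calculation gives the following for the first change of level: set against B3LYP-D3(BJ)/def2-SVP, M06-2X/def2-TZVP//B3LYP-D3(BJ)/def2-SVP raises the barrier, counted from the separated molecules, by 14.4 kcal/mol, both in electronic energy in the gas phase. For the second change of level, set against B3LYP-D3(BJ)/def2-SVP, ωB97M-V/def2-TZVP//B3LYP-D3(BJ)/def2-SVP raises the barrier, counted from the separated molecules, by 13.9 kcal/mol, both in electronic energy in the gas phase.

What, then, are the barriers behind these shifts? At the geometry's own level the calculation gives a barrier of 25.3 kcal/mol in electronic energy above the separated molecules at B3LYP-D3(BJ)/def2-SVP in the gas phase. The next level in the same order yields a barrier of 39.7 kcal/mol in electronic energy above the separated molecules at M06-2X/def2-TZVP//B3LYP-D3(BJ)/def2-SVP in the gas phase. The third level yields a barrier of 39.2 kcal/mol in electronic energy above the separated molecules at ωB97M-V/def2-TZVP//B3LYP-D3(BJ)/def2-SVP in the gas phase.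

A barrier says nothing about where the products lie, and that question has to be put to each level as well. From the geometry's own level comes a reaction energy of -11.5 kcal/mol in electronic energy between the separate, relaxed molecules of the two sides at B3LYP-D3(BJ)/def2-SVP in the gas phase. Next stands a reaction energy of -10.9 kcal/mol in electronic energy between the separate, relaxed molecules of the two sides at M06-2X/def2-TZVP//B3LYP-D3(BJ)/def2-SVP in the gas phase. The calculation's third value is a reaction energy of -12.1 kcal/mol in electronic energy between the separate, relaxed molecules of the two sides at ωB97M-V/def2-TZVP//B3LYP-D3(BJ)/def2-SVP in the gas phase.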